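`O=[N+]([O-])c1ccc(S[C:4]([O:9][CH2:7][CH:2]=[CH2:1])=[S:5])cc1>>O=[N+]([O-])c1ccc(S[C:4](=[O:9])[S:5][CH2:1][CH:2]=[CH2:7])cc1`

`Brc1ccc(S[C:4]([O:9][CH2:7][CH:2]=[CH2:1])=[S:5])cc1>>Brc1ccc(S[C:4](=[O:9])[S:5][CH2:1][CH:2]=[CH2:7])cc1`

The pair shown is made of two reactions of a single class: from left to right as drawn, a [3,3] rearrangement of an O-allylic thiono compound to the S-allylic thiolo compound, drawn as one step each time.

Both reactions share six labelled atoms, C1, C2, C4, S5, C7 and O9, and the bond changes among them are the same in each. On the left-hand side of the 4-nitrophenyl member and of the 4-bromophenyl member, C4 is double-bonded to S5 and single-bonded to O9. O9 carries the allyl chain through its methylene carbon C7, and C2 and the terminal carbon C1 are the two ends of the chain's carbon-carbon double bond. The right-hand side has a bond that the left-hand side lacks, the new bond S5-C1, and O9-C7 is gone. C4-O9 rises to a double bond and S5-C4 drops to a single bond. In the chain, C7-C2 rises to a double bond and C2-C1 drops to a single bond. The one group changed from member to member is the substituent on the benzene ring: a nitro group in the 4-nitrophenyl member, a bromine atom in the 4-bromophenyl member. On both sides of each reaction it sits on the ring carbon para to the sulfur atom that links the ring to C4. It therefore stands further off: on no atom whose bonds change and next to none, with that sulfur and the ring between it and C4.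

Neither the level nor the medium changes: each number is a reaction energy at B3LYP-D3(BJ)/def2-SVP in the gas phase; structures are not part of the comparison: reactants and products are those of B3LYP-D3(BJ)/def2-SVP, and so are the harmonic frequencies; either member's reaction energy is a difference between the reactant and the product, each at its lowest located minimum: right-hand side less left-hand side; lower means further towards the negative; at 1.0 kcal/mol or less apart, two reaction energies are too close to call; the zero-point-corrected energy of a molecule is its electronic energy together with what its harmonic vibrations hold at absolute zero.

Taken in electronic energy, the reaction energy is -14.2 kcal/mol in the 4-nitrophenyl member's case and -12.0 kcal/mol in the 4-bromophenyl member's: a difference of 2.2 kcal/mol, and the 4-nitrophenyl member lies lower.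

The reaction energies in the zero-point-corrected energy are -14.8 kcal/mol (the 4-nitrophenyl member) and -12.8 kcal/mol (the 4-bromophenyl member): the 4-nitrophenyl member is lower in reaction energy by 2.0 kcal/mol.

Run the 4-bromophenyl member's reaction forwards and the 4-nitrophenyl member's backwards, on paper: the energy of that exchange is the 4-bromophenyl member's reaction energy less the 4-nitrophenyl member's.

As the kind of energy changes, the 4-nitrophenyl member's reaction energy shifts by -0.6 kcal/mol, the 4-bromophenyl member's by -0.8 kcal/mol; with its sign, the difference is +2.2 kcal/mol before and +2.0 kcal/mol after the change, 0.2 kcal/mol apart.

The count for this class covers 143 pairs built from 121 reactions: a reaction energy shifts by 0.9 kcal/mol in the median, a difference by 0.1 kcal/mol (sizes only); eight in ten differences change by 0.2 kcal/mol at most; of 64 pairs with a lower member in electronic energy, that member is still the lower in the zero-point-corrected energy in 60, the other one in none, and the call is too close in 4; this pair was itself counted.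

For one more pair from the class, estimate the difference in the zero-point-corrected energy by the one in electronic energy; eight times out of ten the two lie within 0.2 kcal/mol; of the 64 ranked pairs the ranking survives in 60; for a single reaction energy the median shift is 0.9 kcal/mol, two times the difference's 0.1 kcal/mol or more; whether the harmonic treatment is right in itself, these counts do not say.

The rule, applied to this pair, misses by 0.2 kcal/mol, within the 0.2 kcal/mol allowed; the ranking is the same both times: the 4-nitrophenyl member lies lower in electronic energy and in the zero-point-corrected energy.

How often such an estimate holds was counted on some computed cases of the class; for further cases it may hold less often.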